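Student: Can you walk me through what happens to the four-membered ring in `CC(=O)O[C:1]1=[CH:6][C:3](=O)[CH2:5]1>>CC(=O)O[C:1]([CH:6]=[C:3]=O)=[CH2:5]`?

Tutor: Gladly, and we begin with the bonds. One bond has to break, C3-C5, and no bond forms between atoms that were apart: the atoms stay connected as they were, apart from that single cut. Read the labels on the left side. C1, C6, C3 and C5 make up a four-membered ring. C1 carries the oxygen of the acetate group and has its double bond to C6. C3 is the carbonyl carbon, with its oxygen drawn as a ketone. C5 is a methylene group, joined to both C3 and C1.

Now read the right side. The ring is gone, and an open chain runs from C5 through C1 and C6 to C3. The acetate group is drawn alike on both sides, still on C1. C5 keeps its two hydrogens and C6 its one. The cut is joined by other changes in the drawing. C1-C5 rises to a double bond. C6-C1 drops to a single bond. C3-C6 rises to a double bond. On the right side C3 carries two double bonds, one to C6 and one to its oxygen.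

The step drawn here, read from left to right, is an electrocyclic ring opening of a cyclobutenone to a vinylketene.

To follow this along the path we need our terms in place. For the numbers, what follows is electronic energy at B3LYP-D3(BJ)/def2-SVP in the gas phase, with each barrier counted from the minimum at the reactant end of the path, wherever nothing else is named. By bond order is meant the Wiberg bond order in the IAO basis. The path has a single stage.

Keep your eye on the ring bond between the carbonyl carbon and the methylene group. Take C3-C5: the point at 49% of the stretch of the path in which the bonds change has an electronic energy at B3LYP-D3(BJ)/def2-SVP in the gas phase of 23.0 kcal/mol above the minimum at the reactant end of the path, with 2.08 Å for C3-C5 (bond order 0.49).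

Where does the transition state lie? The transition state lies at 54% of the stretch of the path in which the bonds change.

How high is that saddle point? The calculation finds a 23.3 kcal/mol barrier at B3LYP-D3(BJ)/def2-SVP in the gas phase, in electronic energy, above the minimum at the reactant end of the path. Beside it stands a 26.3 kcal/mol barrier at ωB97M-V/def2-TZVP//B3LYP-D3(BJ)/def2-SVP in the gas phase, in electronic energy, above the minimum at the reactant end of the path.

How far has the breaking bond come at the transition state? Early or late is judged here by the bond order: the breaking bond has come 56% of its way at the transition state (early under 40%, late over 60%), which makes it central; the place on the way, in per cent of the stretch, is a second measure.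

At which place on the path is the breaking bond half changed? C3-C5 is half changed at 50% of the stretch of the path in which the bonds change.

Stay with C3-C5 for the next stop: the point at 98% of the stretch of the path in which the bonds change has an electronic energy at B3LYP-D3(BJ)/def2-SVP in the gas phase of 10.2 kcal/mol above the minimum at the reactant end of the path, with 2.50 Å for C3-C5 (bond order 0.10).

The path goes on beyond the point at 98% of that stretch: the energy there is still 9.5 kcal/mol above the minimum at the product end of the path. The step has a reaction energy of 0.7 kcal/mol at B3LYP-D3(BJ)/def2-SVP in the gas phase, in electronic energy, between the minima at the two ends of the path.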